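Made and broken in `C[C:6](C)(C)[CH:2](O)[NH:5][CH3:8]>>O[CH-:2][NH+:5]=[CH2:8].C[CH:6](C)C`: C6-H8 forms, C6-C2 and C8-H8 break. The steps classed with this one are steps that start from one molecule, taken from two public data sets and computed anew; they share one pattern of bonds with it: a carbon-hydrogen bond forms, a carbon-carbon bond breaks, a carbon-hydrogen bond breaks and a carbon-nitrogen single bond becomes a double bond. Of a structure only the changing bonds, and which of them have an atom in common, decide on membership; 10 non-hydrogen atoms is the largest member's size.

Notes on the drawing. The starting molecule is a neutral hemiaminal, with no formal charge anywhere. C2 carries a hydroxyl group, one hydrogen, the nitrogen N5 and the quaternary carbon C6. C6 is the centre of a tert-butyl group, with three methyl groups on it. N5 bears one hydrogen and the methyl carbon C8, and C8 holds H8 plus two further hydrogens. One hydrogen, H8, changes partner between two carbons, and C6 takes it in place of its link to C2. At the saddle point the reacting atoms H8, C6, C2, N5 and C8 make up a ring of five atoms. One molecule gives two. The first product is isobutane, which is C6 with its three methyl groups and the former H8. In the second, C8-N5 rises to a double bond: C8 is now a methylene end, N5 bears a formal positive charge, and C2 bears a formal negative charge.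

Both barriers count from the minimum at the reactant end of the path, at B3LYP-D3(BJ)/def2-SVP in the gas phase, with geometries and harmonic frequencies of that level; in this class one molecule passes through the saddle point. The energy that vibrations keep at absolute zero, the zero-point energy, differs between starting point and saddle point: that difference is added to the electronic barrier. This step's barrier: 82.9 kcal/mol in electronic energy, 77.0 kcal/mol with zero-point energy; the correction is -5.9 kcal/mol. 69 steps of the class are counted: their median correction is -5.8 kcal/mol, and four of five run from -6.5 kcal/mol to -4.4 kcal/mol; this step's correction lies inside that range. An estimate for a further step of the class: its electronic barrier with 5.8 kcal/mol taken off, give or take 1.4 kcal/mol; at least four counted steps in five bear that out. Here: 77.1 kcal/mol with the median correction, 77.0 kcal/mol by the calculation: 0.1 kcal/mol apart, inside the margin. B3LYP-D3(BJ)/def2-SVP puts this step's electronic barrier too low: on the same geometries ωB97M-V/def2-TZVP gives 92.8 kcal/mol.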